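You must make one bond and break one bond in `C[N+:8](=[CH2:10])[CH-:4]/[CH:9]=[C:1](/c1cccc(Cl)c1)[CH3:6]>>C[N:8]([CH3:10])/[CH:4]=[CH:9]\[C:1](c1cccc(Cl)c1)=[CH2:6]`: H6-C10 forms and H6-C6 breaks. As drawn, from left to right, this step is a [1,6] shift of hydrogen from a methyl group, cis to the dipole on the far carbon of the vinyl group, to the methylene end of a vinyl azomethine ylide, giving an N-methyl-1-aminodiene.

What is the molecule on the left, `[CH2:10]=[N+:8](C)[CH-:4]/[CH:9]=[C:1](\[CH3:6])c1cccc(Cl)c1`? It carries two formal charges and is neutral overall: the positive one stands on N8 and the negative one on C4. Where does H6 start, and where does it end up? Count along the chain from C6 and you pass C1, C9, C4 and N8 to reach C10, six atoms in all. H6 is one of three hydrogens on C6, and C10 carries two hydrogens and a double bond to N8. What else sits at these atoms? N8 bears a methyl group, and C1 bears a phenyl ring with a chlorine meta to C1.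

And the molecule on the right, `[CH2:6]=[C:1](/[CH:9]=[CH:4]\[N:8](C)[CH3:10])c1cccc(Cl)c1`? It has no formal charges. C10 now has three hydrogens and is a methyl group on N8, and C6 has two hydrogens and is a methylene end. What has to happen along the chain? N8-C10 drops to a single bond, C9-C4 rises to a double bond, C1-C9 drops to a single bond and C6-C1 rises to a double bond. As drawn, N8 and C1 stand cis across C9-C4.

The two reaction energies told here are taken between the reactant and the product, each at its lowest located minimum, as the product side's energy less the reactant side's; throughout this class one molecule becomes another; geometries, harmonic frequencies and energies are all computed at B3LYP-D3(BJ)/def2-SVP in the gas phase. This step has an electronic reaction energy of -18.7 kcal/mol; with zero-point energy it stands at -17.8 kcal/mol: a correction of +0.9 kcal/mol. Every vibration keeps some energy even at absolute zero, its zero-point energy, and the correction is the change of that energy; the number of molecules stays the same, so no free motion is traded for vibration: the correction comes from vibrations that have grown stiffer or softer. For the 17,607 computed steps of whatever class in which one molecule becomes another, the largest with 26 non-hydrogen atoms, the median correction is 0.0 kcal/mol, four in five from -0.9 kcal/mol to +1.9 kcal/mol; for a step whose class is not counted, that gives the rule by the count of molecules: the electronic reaction energy as it stands, margin 1.9 kcal/mol. Within the class, over 127 counted steps, the correction has its median at +1.0 kcal/mol; +0.6 kcal/mol to +1.6 kcal/mol holds four of five; this step lies inside that range. The reaction energy with zero-point energy of a further step of this class is estimated as its electronic reaction energy plus 1.0 kcal/mol, the margin being 0.6 kcal/mol, and at least four in five of the counted corrections lie that near the median; what the margin covers is the correction's spread, not the error of a reaction energy; the class's margin, 0.6 kcal/mol, is more than half of its median correction's 1.0 kcal/mol: the class's rule tells the sign of the correction rather than its size. Worked on this step, the rule by the count of molecules keeps -18.7 kcal/mol; the calculation has -17.8 kcal/mol; the two lie 0.9 kcal/mol apart, inside the count's margin of 1.9 kcal/mol. With the class's median instead, -18.7 kcal/mol plus 1.0 kcal/mol makes -17.7 kcal/mol, 0.1 kcal/mol away from the computed -17.8 kcal/mol, inside the class's margin of 0.6 kcal/mol; the nearer estimate is the class's.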